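What the forecaster could see was the pair of drawn reactants, the product, the list of bonds that change and the method to be applied; what it could not see was any energy, any length or any bond order from the calculation. The reaction is `CO/[CH:5]=[CH:4]/[CH:6]=[CH2:7].O=C1OC(=O)[CH:2]=[CH:9]1>>CO[C@@H:5]1[CH:4]=[CH:6][CH2:7][C@H:9]2C(=O)OC(=O)[C@@H:2]12`. For naming, partner A is `[CH2:7]=[CH:6]/[CH:4]=[CH:5]/OC`, which bears C4, C5, C6 and C7, and partner B is `O=C1[CH:9]=[CH:2]C(=O)O1`, which bears C2 and C9. As drawn, a methoxy group stands on C5 at one end of the four-carbon chain, and C7 is the unsubstituted methylene end. C2 and C9 are the two alkene carbons of a five-membered anhydride ring, each next to a carbonyl group. The new bonds are C7-C9 and C5-C2, and with them a six-membered carbon ring closes onto the anhydride.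

The forecaster reasoned that the methoxy group would push electron density along the chain toward C7. It reasoned that the two carbonyl groups should make the alkene of the anhydride a strong taker of that density. From this the forecaster inferred that C7-C9 should be much further along at the saddle point than C5-C2, and that the second contact should still be well stretched. The forecaster argued that a strongly energy-releasing reaction between such a matched pair should have an early transition state. For the barrier, the forecaster assumed that the electronic part would be low and that bringing two molecules together would add an entropic cost on top of it.

The geometry comes before the energies. The saddle point belongs to the exo path, and its reacting atoms form a ring of six. For the methylene carbon, the optimised structure has a C7-C9 distance of 2.07 Å at the transition state. The finished bond corresponds to a C7-C9 distance of 1.54 Å at the product end of the path. On this contact, the blind forecast of 2.12 Å for C7-C9 at the transition state was 0.05 Å too long, which counts as a hit. For the carbon that bears the methoxy group, the saddle point shows a C5-C2 distance of 2.52 Å. The completed ring has a C5-C2 distance of 1.56 Å at the product end of the path. The blind forecast of 2.50 Å for C5-C2 at the transition state was 0.02 Å too short, which counts as a hit.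

Lengths alone leave open how much bonding has developed, and a convention is needed for that question: the bond orders are of Wiberg's kind, in the IAO basis and the charges are IAO charges, at B3LYP-D3(BJ)/def2-SVP. By this count, C7-C9 has made 46% of its change in bond order at the transition state, and C5-C2 has made 22% of its change in bond order. For the pair as a whole, on average the two forming bonds stand at 34% of their change in bond order. The calculation also assigns a synchronicity of 0.65 at the transition state. As to where the saddle point lies along the path, the blind forecast that the transition state would be early holds: the transition state is early.

The flow of charge between the two molecules can be followed in the same scheme: partner A has given up 0.28 e of charge at the transition state. The frontier orbitals give a gap of 2.3 eV from the HOMO of partner A to the LUMO of partner B at B3LYP-D3(BJ)/def2-SVP.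

The energies need their own convention: unless something else is named, an energy here is a free energy (low modes after Grimme, 1 M) at ωB97X-D/def2-SVP on geometries from B3LYP-D3(BJ)/def2-SVP in the gas phase, and a barrier is counted from the separated molecules. A decomposition is available in electronic energy only: the 20.3 kcal/mol of electronic energy to distort partner A, the 11.2 kcal/mol of electronic energy to distort partner B and the electronic interaction energy of -26.6 kcal/mol between them add up to the barrier of 4.9 kcal/mol in electronic energy above the separated molecules at B3LYP-D3(BJ)/def2-SVP in the gas phase. The reaction as a whole comes with a reaction energy of -31.2 kcal/mol in free energy (low modes after Grimme, 1 M) between the separate, relaxed molecules of the two sides at ωB97X-D/def2-SVP//B3LYP-D3(BJ)/def2-SVP in the gas phase. What remains is the activation step itself, for which the calculation finds a barrier in free energy (low modes after Grimme, 1 M) above the separated molecules at ωB97X-D/def2-SVP//B3LYP-D3(BJ)/def2-SVP in the gas phase that comes to 21.9 kcal/mol. Regarding that height, the blind forecast of 24.0 kcal/mol for the barrier in free energy (low modes after Grimme, 1 M) above the separated molecules at ωB97X-D/def2-SVP//B3LYP-D3(BJ)/def2-SVP in the gas phase was 2.1 kcal/mol too high. For steps of this kind the more reliable ωB97M-V/def2-TZVP puts the reaction energy about 6 kcal/mol higher than ωB97X-D/def2-SVP does, which would make it about -25 kcal/mol in free energy for this step. For steps of this kind ωB97M-V/def2-TZVP puts the barrier about 3 kcal/mol higher than ωB97X-D/def2-SVP does.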